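I look at the drawn reactant first: `C/[CH:3]=[CH:9]/[CH2:1][O:6]/[CH:4]=[CH:8]/c1cccnc1`. A methyl group sits on C3. A pyridine ring sits on C8. C3 is doubly bonded to C9, and C8 is doubly bonded to C4. O6 stands between C1 and C4, and C1 is a methylene carbon joined to C9. I count along the chain: C3, C9, C1, O6, C4, C8. That is six atoms, and the two ends carry the two groups.

Now I commit to the bonds. C8-C3 forms. O6-C1 breaks. C4-O6 rises to a double bond. C1-C9 rises to a double bond. C8-C4 drops to a single bond. C9-C3 drops to a single bond. In one line, the chair path reads `C/[CH:3]=[CH:9]/[CH2:1][O:6]/[CH:4]=[CH:8]/c1cccnc1>>C[C@H:3]([CH:9]=[CH2:1])[C@H:8](c1cccnc1)[CH:4]=[O:6]`. C3 ends up carrying the methyl group and a vinyl group. C8 ends up carrying the pyridine ring and an aldehyde group. Both are stereocentres.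

Where is the fork, then? The same bonds change on both paths. The name is what differs: at the transition state the reacting atoms form a ring of six atoms, a chair on one path and a boat on the other. The chair path ends at `[CH2:1]=[CH:9][C@@H:3](C)[C@@H:8]([CH:4]=[O:6])c1cccnc1`. The boat path ends at `[CH2:1]=[CH:9][C@H:3](C)[C@@H:8]([CH:4]=[O:6])c1cccnc1`. I compare the two and see that they differ in configuration at C3.

What would one expect from the structures alone? The forecaster reasoned that both groups could sit pseudo-equatorial in the chair. The forecaster reasoned, mistakenly, that the boat would push them toward flagpole positions, which in fact lie on C4 and C9, not on C3 and C8. It thought that the eclipsed ends of the boat would repel each other. The forecaster expected that the pyridine ring might interact mildly with the allyl fragment across the boat. The forecaster judged that the chair path would have the lower barrier, and that this interaction would trim the gap.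

Now the energies. Barriers are counted from the reactant at its lowest located minimum; unless something else is named they are given in electronic energy, in the gas phase, at ωB97M-V/def2-TZVP//B3LYP-D3(BJ)/def2-SVP. First, the order of the two paths: the blind forecast that the chair path would have the lower barrier holds: the barrier in electronic energy above the reactant at its lowest located minimum at ωB97M-V/def2-TZVP//B3LYP-D3(BJ)/def2-SVP in the gas phase on the boat path, 34.4 kcal/mol, is higher than that on the chair path, 30.6 kcal/mol. The blind forecast of 3.0 kcal/mol for the gap by which the chair path would lie below the other, both barriers taken in electronic energy above the reactant at its lowest located minimum at ωB97M-V/def2-TZVP//B3LYP-D3(BJ)/def2-SVP in the gas phase, came out 0.8 kcal/mol too small, which counts as a hit.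

I set the two barriers side by side and write the verdict down: the chair path is favoured over the boat path, of the paths computed, and the barrier in electronic energy above the reactant at its lowest located minimum at ωB97M-V/def2-TZVP//B3LYP-D3(BJ)/def2-SVP in the gas phase of the chair path lies 3.8 kcal/mol below that of the boat path.

What sets the two saddle points apart? I need a measure of how far each bond has changed. The charges are IAO charges and the bond orders are of Wiberg's kind, in the IAO basis, at B3LYP-D3(BJ)/def2-SVP. I start with what the two paths share: the two paths are about the same in the mean share of their change in bond order that the two forming and breaking bonds have made, the charge on C8, the charge on O6, the charge on C1 and the charge on C3, all at the transition state. Next I ask where each saddle point stands on its path, and the transition state is central in both paths.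

Now the contrast. I turn to the balance between bond making and bond breaking: the synchronicity at the boat transition state, 0.54, is smaller than that at the chair transition state, 0.61. Then I take the two bonds one path at a time. At the chair transition state, O6-C1 is further along than C8-C3. I repeat the question on the other shape: at the boat transition state, C8-C3 is less advanced than O6-C1.

What about the far end of each path, the two aldehydes? For those, the reaction energy in electronic energy between the separate, relaxed molecules of the two sides at ωB97M-V/def2-TZVP//B3LYP-D3(BJ)/def2-SVP in the gas phase on the boat path, -13.9 kcal/mol, and that on the chair path, -13.6 kcal/mol, are about the same. One last check on the barriers: the barrier in electronic energy above the reactant at its lowest located minimum at B3LYP-D3(BJ)/def2-SVP in the gas phase on the boat path, 27.6 kcal/mol, is higher than that on the chair path, 25.2 kcal/mol.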